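`C[N+:7](C)([O-:4])[CH2:2]/[CH:8]=[CH:9]/C1OCCO1`

Two methyl groups, the negatively charged oxygen O4 and the methylene carbon C2 sit on the positively charged N7. C2 is joined to C8, which shares a double bond, drawn trans, with C9. C9 carries one hydrogen and a carbon of a ring. That ring has five members, three carbons and two oxygens, and the carbon attached to the chain stands between both oxygens.

The reaction as drawn is `C[N+:7](C)([O-:4])[CH2:2]/[CH:8]=[CH:9]/C1OCCO1>>C[N:7](C)[O:4][C@@H:9](C1OCCO1)[CH:8]=[CH2:2]`.

The step drawn here, read from left to right, is a [2,3]-Meisenheimer rearrangement of an allylic amine oxide.

Which bonds change? The carbon-oxygen bond C9-O4 forms, and C2-N7 breaks. C8-C2 rises to a double bond, and C9-C8 drops to a single bond.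

What is new in the product? O4 now links N7 to C9, and neither N7 nor O4 bears a formal charge. C9 bears O4, one hydrogen, C8 and the ring carbon, and it is drawn as a stereocentre of one configuration. C2 is the methylene end of a terminal vinyl group.

Barriers from the reactant at its lowest located minimum, in electronic energy, in the gas phase, on geometries optimised at B3LYP-D3(BJ)/def2-SVP.

From M06-2X/def2-TZVP to ωB97M-V/def2-TZVP this step's barrier goes from 21.2 kcal/mol to 19.7 kcal/mol: by -1.5 kcal/mol.

Over 91 steps of the class, computed alike, that change has a median of -1.5 kcal/mol; its middle eight tenths run from -1.9 kcal/mol to +0.1 kcal/mol: this step lies inside that span.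

The steps scatter around the class's median move, -1.5 kcal/mol, by more than its size, so mind the allowance first; on a next step computed alike the M06-2X/def2-TZVP barrier and the class's median together estimate the barrier that ωB97M-V/def2-TZVP would give, allowance 1.6 kcal/mol: among the steps counted the allowance covered eight of ten or more.

With nothing added this step's barriers at M06-2X/def2-TZVP and at ωB97M-V/def2-TZVP lie 1.5 kcal/mol apart; the sum with the median is 19.7 kcal/mol, 0.0 kcal/mol the distance left: within the allowance.

This step belongs to the 91 steps counted.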